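What can be read off the drawing before any energy is asked for? In `CC(=O)[C@H:7]([CH:9]=[CH2:6])[O:1][C:8](N(C)C)=[CH2:5]` the carbon C7 bears an acetyl group and a vinyl group, C9 and C6, and is bonded to the oxygen O1. O1 in turn sits on C8, which carries a dimethylamino group and a terminal methylene, C5. The product is `CC(=O)/[CH:7]=[CH:9]/[CH2:6][CH2:5][C:8](N(C)C)=[O:1]`. C5-C6 forms and O1-C7 breaks. C8-O1 rises to a double bond and C7-C9 rises to a double bond, while C5-C8 drops to a single bond and C9-C6 drops to a single bond. The reacting atoms form a ring of six atoms at the transition state, in the boat shape.

How high would one place the climb from the structures alone? The forecaster reasoned that the dimethylamino group on C8 feeds electrons toward C5 and steadies positive charge growing at C8, and it reasoned that this should bring the barrier below that of an unsubstituted allyl vinyl ether. The forecaster thought that the acetyl group on C7 would help slightly. It expected the boat path to lie above the best chair path. For the reaction energy, the forecaster argued that a strong amide carbonyl and a conjugated enone should make the step strongly downhill.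

Before a number can mean anything, its convention has to be known: unless something else is named, an energy here is an electronic energy at ωB97M-V/def2-TZVP on geometries from B3LYP-D3(BJ)/def2-SVP in the gas phase, and a barrier is counted from the reactant at its lowest located minimum. On that footing the saddle point stands at a barrier of 25.8 kcal/mol in electronic energy above the reactant at its lowest located minimum at ωB97M-V/def2-TZVP//B3LYP-D3(BJ)/def2-SVP in the gas phase. Against this value, the blind forecast of 27.0 kcal/mol for the barrier in electronic energy above the reactant at its lowest located minimum at ωB97M-V/def2-TZVP//B3LYP-D3(BJ)/def2-SVP in the gas phase was 1.2 kcal/mol too high, which counts as a hit. The two sides of the equation are separated by a reaction energy of -35.6 kcal/mol in electronic energy between the separate, relaxed molecules of the two sides at ωB97M-V/def2-TZVP//B3LYP-D3(BJ)/def2-SVP in the gas phase. The blind forecast of -27.0 kcal/mol for the reaction energy in electronic energy between the separate, relaxed molecules of the two sides at ωB97M-V/def2-TZVP//B3LYP-D3(BJ)/def2-SVP in the gas phase was 8.6 kcal/mol too high.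

Which kind of energy is meant? With the vibrations counted at their lowest level, going from electronic energy to electronic energy with zero-point energy at B3LYP-D3(BJ)/def2-SVP in the gas phase moves the barrier, counted from the reactant at its lowest located minimum, by 0.9 kcal/mol, which counts as about the same. The enthalpy of activation is the difference in heat content between the saddle point and the reactant, thermal energy of motion included. Here going from electronic energy to enthalpy at B3LYP-D3(BJ)/def2-SVP in the gas phase lowers the barrier, counted from the reactant at its lowest located minimum, by 1.4 kcal/mol. The next kind is the free energy, and the calculation returns a barrier of 26.9 kcal/mol in free energy (harmonic, 1 atm) above the reactant at its lowest located minimum at ωB97M-V/def2-TZVP//B3LYP-D3(BJ)/def2-SVP in the gas phase. What happens if the low modes are treated otherwise? In that case going from electronic energy to free energy (low modes after Grimme, 1 atm) at B3LYP-D3(BJ)/def2-SVP in the gas phase moves the barrier, counted from the reactant at its lowest located minimum, by 0.0 kcal/mol, which counts as about the same. And with the other standard state the result is a barrier of 26.9 kcal/mol in free energy (harmonic, 1 M) above the reactant at its lowest located minimum at ωB97M-V/def2-TZVP//B3LYP-D3(BJ)/def2-SVP in the gas phase.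

From where is the count taken? A second starting point exists on the path itself, and from it the computed climb is a barrier of 20.0 kcal/mol in electronic energy above the minimum at the reactant end of the path at ωB97M-V/def2-TZVP//B3LYP-D3(BJ)/def2-SVP in the gas phase.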